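`O=CC[C:5](=[O:1])[CH2:7][SiH3:2]`

At the reacting atoms of this open chain, the silyl group Si2 sits on the methylene carbon C7, C7 is bonded to the carbonyl carbon C5, and C5 carries O1 as its carbonyl oxygen: `O=CC[C:5](=[O:1])[CH2:7][SiH3:2]>>O=CC[C:5]([O:1][SiH3:2])=[CH2:7]`. As drawn, from left to right, this step is a 1,3-shift of a silyl group from carbon to oxygen. The reactant holds a ketone and an aldehyde in one chain: on the side away from C7, the ketone carbon C5 bears a methylene group that leads to the aldehyde group. The product is a silyl enol ether, in which C5 bears that methylene-aldehyde arm, O1 and C7. The new bond is Si2-O1, and Si2-C7 is lost. C7-C5 rises to a double bond, and C5-O1 drops to a single bond. In the product, O1 bridges C5 and Si2, and C7 is a terminal methylene end with two hydrogens as its only substituents. One set of geometries, optimised at B3LYP-D3(BJ)/def2-SVP, serves both levels; the energies are electronic, in the gas phase; each reaction energy is taken between the reactant and the product, each at its lowest located minimum. The reaction energy of this step is -11.3 kcal/mol at M06-2X/def2-TZVP, -8.0 kcal/mol at ωB97M-V/def2-TZVP; the shift is +3.3 kcal/mol. For this class (203 counted steps), the shift has a median of +2.9 kcal/mol, eight of ten from +2.5 kcal/mol to +3.4 kcal/mol; this step is among those counted and lies inside that span. Given a further step of the class, the reaction energy at ωB97M-V/def2-TZVP is estimated as the one at M06-2X/def2-TZVP plus 2.9 kcal/mol, usually to within 0.5 kcal/mol (how far the span above reaches from its median); the margin tells how well the one level can stand in for the other in this class, not how accurate either is. Worked on this step, -11.3 kcal/mol plus 2.9 kcal/mol makes -8.4 kcal/mol; the value computed at ωB97M-V/def2-TZVP is -8.0 kcal/mol; the difference, 0.4 kcal/mol, is inside the margin.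

How often such an estimate holds was counted on some computed cases of the class; for further cases it may hold less often.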